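Read from its structures, the step is `C[C@H]1[C@H](C=O)[C@@H:3]2[CH:5]=[CH:7][C@H:4]1[C:8](=O)[O:9]2>>O=[C:8]=[O:9].C[C@H]1[C@H](C=O)[CH:3]=[CH:5][CH:7]=[CH:4]1`. The step drawn here, read from left to right, is a retro-Diels-Alder loss of carbon dioxide from the bicyclic adduct of a 2-pyrone and an alkene. C3 bears one hydrogen, the lactone oxygen O9, the alkene carbon C5 and the ring carbon that carries the formyl group. C4 bears one hydrogen, the lactone carbonyl carbon C8, the alkene carbon C7 and the ring carbon that carries the methyl group. Those two substituted carbons are bonded to each other, and each also bears one hydrogen. Three bridges of two atoms link C3 and C4: the alkene carbons C5 and C7, the lactone atoms C8 and O9, and the substituted pair. Any two of these bridges, with the bridgeheads, make a six-membered ring. The product side holds two molecules. One is carbon dioxide, built from C8, O9 and the carbonyl oxygen of the lactone. The other is the cyclohexadiene `C[C@@H]1[CH:4]=[CH:7][CH:5]=[CH:3][C@H]1C=O`, whose ring holds C3, C5, C7 and C4 in a row, with the formyl and methyl groups on its other two ring carbons. Two bonds break: C4-C8 and C3-O9. No bond joins atoms that were apart in the reactant. C4-C7 and C3-C5 each rise to a double bond, C5-C7 drops to a single bond, and C8-O9 rises to a double bond. Each reaction energy is taken between the separate, relaxed molecules of the two sides; both levels are run on one set of geometries, from B3LYP-D3(BJ)/def2-SVP; all energies are electronic energies in the gas phase. For this step the calculation gives a reaction energy of -3.1 kcal/mol at M06-2X/def2-TZVP and of -1.7 kcal/mol at ωB97M-V/def2-TZVP: a shift of +1.4 kcal/mol. For this class (384 counted steps), the shift has its median at +1.8 kcal/mol; +1.4 kcal/mol to +2.4 kcal/mol holds eight of ten; among those counted, this step lies at the lower end of that span. For a further step in this class, add 1.8 kcal/mol to the value at M06-2X/def2-TZVP, and the result estimates its reaction energy at ωB97M-V/def2-TZVP; the margin is 0.6 kcal/mol (how far the span above reaches from its median); the margin is on the shift between the two levels alone, not on how accurate either level is. This step by the rule: -3.1 kcal/mol plus 1.8 kcal/mol comes to -1.3 kcal/mol; the value computed at ωB97M-V/def2-TZVP is -1.7 kcal/mol; the difference, 0.4 kcal/mol, is inside the margin.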